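`C1CC1[C:2]#[N+:6][O-:1].COC[C:4]#[CH:9]`

Look for the bonds C2-C9 and O1-C4 in the reaction as drawn: `C1CC1[C:2]#[N+:6][O-:1].COC[C:4]#[CH:9]>>COC[c:4]1[o:1][n:6][c:2](C2CC2)[cH:9]1`. The step drawn here, read from left to right, is a 1,3-dipolar cycloaddition of a nitrile oxide to an alkyne. What do you have on the left? One molecule is a nitrile oxide. Its C2 is triple-bonded to N6, which carries the formal positive charge, and N6 is single-bonded to O1, which carries the formal negative charge. A cyclopropyl ring sits on C2. The other molecule is a terminal alkyne, with C4 triple-bonded to C9. A methoxymethyl group sits on C4, and a hydrogen sits on C9. What do you have on the right? You have one neutral molecule, an isoxazole, which is a ring of five atoms. Which bonds are new? C2-C9 and O1-C4 are new, and each joins one starting molecule to the other. Which bonds have to be broken? No pair of bonded atoms comes apart in the drawing. What is gone is the two triple bonds: C2-N6 drops to a double bond, and C9-C4 drops to a double bond. The formal charges on N6 and O1 are gone as well. Reaction energies are differences between the separate, relaxed molecules of the two sides; both levels are run on one set of geometries, from B3LYP-D3(BJ)/def2-SVP; the comparison is of electronic energies in the gas phase. The reaction energy of this step is -81.3 kcal/mol at M06-2X/def2-TZVP, -86.1 kcal/mol at ωB97M-V/def2-TZVP: the reaction energy shifts by -4.8 kcal/mol. In this class, with 231 steps counted, the median shift is -4.8 kcal/mol and eight of ten fall between -5.4 kcal/mol and -3.9 kcal/mol; among those counted, this step lies inside that span. On a further step of the class, the estimate of the reaction energy at ωB97M-V/def2-TZVP is the value at M06-2X/def2-TZVP less 4.8 kcal/mol, allowing 0.9 kcal/mol, that span's farthest reach from its median; such a margin covers the move from one level to the other and says nothing of the error left at the second. Worked on this step, -81.3 kcal/mol less 4.8 kcal/mol makes -86.1 kcal/mol: the value at ωB97M-V/def2-TZVP, to the tenth.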